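Notes to self on `[H]/[N:2]=[CH:3]/[O:1][CH2:9][CH:7]=O>>O=[C:7]([NH:2][CH:3]=[O:1])[CH3:9]`. Start with what the drawing shows. The reactant `[H]/[N:2]=[CH:3]/[O:1][CH2:9][CH:7]=O` has an imine nitrogen N2 that carries one hydrogen and is double-bonded to C3. C3 carries a hydrogen and the ether oxygen O1. O1 is tied to the methylene carbon C9, and C9 sits next to the aldehyde carbon C7, which holds the carbonyl oxygen and H7. In the product `[CH3:9][C:7](=O)[NH:2][CH:3]=[O:1]` the nitrogen sits between two carbonyl carbons, and C9 is a methyl group.

The bookkeeping has four drawn changes. N2-C7 forms. O1-C9 breaks. C7-H7 breaks. C9-H7 forms. Beside these, N2-C3 drops to a single bond and C3-O1 rises to a double bond. The reacting atoms make a ring of six atoms at the transition state.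

What would one guess from the structures alone? The forecaster pictured the nitrogen lone pair adding to the aldehyde carbon as the easy opening move. It reasoned that the ether oxygen would then leave the methylene carbon, and that the hydrogen would slide over from the aldehyde carbon to fill the gap. The forecaster argued that the loss of the oxygen should leave the methylene carbon short of electrons, so that the carbon-oxygen cleavage would run ahead of the hydrogen shift. The forecaster concluded that addition and then fragmentation would give a path in two stages through one saddle. It expected the saddle to sit in the fragmentation part and therefore to be late. The forecaster thought that four bond changes at once, with an oxygen leaving unassisted, should cost a lot despite the pull toward the product.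

Two conventions, so that I can read the numbers later: by bond order is meant the Wiberg bond order in the IAO basis, and barriers are counted from the minimum at the reactant end of the path; unless something else is named they are given in electronic energy, in the gas phase, at B3LYP-D3(BJ)/def2-SVP.

Now walk the path. The thing to look at near the start of the stretch is where N2 stands relative to C7, and whether the hydrogen is still on its aldehyde carbon. The calculation puts it like this: 1% into the stretch of the path in which the bonds change, the electronic energy at B3LYP-D3(BJ)/def2-SVP in the gas phase stands at 8.0 kcal/mol above the minimum at the reactant end of the path; C9-H7 is 2.24 Å long (bond order 0.01), N2-C7 is 2.15 Å long (0.19), C7-H7 is 1.13 Å long (0.89), O1-C9 is 1.44 Å long (0.92).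

Which bond moves next? According to the calculation, along the path N2-C7 changes before O1-C9, and along the path O1-C9 changes before C9-H7. The markers for these are that N2-C7 is half changed at 36% of the stretch of the path in which the bonds change and that O1-C9 is half changed at 61% of that stretch. For the hydrogen, along the path C7-H7 and C9-H7 change together. On the sequence the forecaster committed to: the blind forecast that O1-C9 would change before C7-H7 along the path has the numbers leaning its way: they put O1-C9 ahead, though not by enough on every measure for a firm call.

Where is the top? The calculation says that the transition state lies at 69% of the stretch of the path in which the bonds change. There, at the transition state, N2-C7 is further along than C7-H7, and at the transition state, O1-C9 is further along than C9-H7. On the position: the blind forecast that the transition state would be late does not hold: judged by how far the bond changes have come, the transition state is central. On the shape of the path: the forecast that the path would run in two stages does not hold: the path has a single stage.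

How high is the top? The calculation gives a barrier of 52.6 kcal/mol in electronic energy above the minimum at the reactant end of the path at B3LYP-D3(BJ)/def2-SVP in the gas phase. Single points on the same geometries give a barrier of 56.3 kcal/mol in electronic energy above the minimum at the reactant end of the path at ωB97M-V/def2-TZVP//B3LYP-D3(BJ)/def2-SVP in the gas phase. On the height: the blind forecast of 48.0 kcal/mol for the barrier in electronic energy above the minimum at the reactant end of the path at B3LYP-D3(BJ)/def2-SVP in the gas phase came out 4.6 kcal/mol too low.

The next thing to check is H7 just past the saddle, between its two carbons, along with what is left of the ether link. In the calculation, 74% into the stretch of the path in which the bonds change, the electronic energy at B3LYP-D3(BJ)/def2-SVP in the gas phase stands at 50.4 kcal/mol above the minimum at the reactant end of the path; C9-H7 is 1.62 Å long (bond order 0.36), N2-C7 is 1.51 Å long (0.84), C7-H7 is 1.28 Å long (0.50), O1-C9 is 2.16 Å long (0.21).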